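In `c1ccc(-[c:7]2nc[cH:1][n:8][n:5]2)cc1.CS[C:6]#[CH:2]>>CS[c:6]1[c:7](-c2ccccc2)nc[cH:1][cH:2]1.[N:8]#[N:5]`, the bonds to be made are C7-C6 and C1-C2, and the bonds to be broken are C7-N5 and N8-C1.

The step drawn here, read from left to right, is a Diels-Alder reaction of a triazine or pyridazine with an alkyne in which dinitrogen leaves in the same kinetic step. From the saddle point the path followed at this level leads down to the aromatic ring and dinitrogen and passes the bicyclic adduct's geometry without stopping at a minimum.

What is the ring compound on the left? It is a triazine with a phenyl group: a six-membered ring of three nitrogen atoms and three carbon atoms. Read round the ring, C7 is bonded to N5, N5 to N8, N8 to C1, C1 to an unlabelled carbon, that carbon to an unlabelled nitrogen, and that nitrogen back to C7. The phenyl group stands on C7, and C1 carries one hydrogen. N5 and N8 carry no substituent.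

What is its partner? It is an alkyne whose two carbon atoms, C6 and C2, are joined by a triple bond. C6 carries a methylsulfanyl group, bonded through sulfur, and C2 carries one hydrogen.

What stands on the right? One product is a pyridine, a six-membered ring of one nitrogen atom and five carbon atoms. Its nitrogen is the unlabelled nitrogen of the triazine. In this ring C7 and C6 are neighbours, with the phenyl group on C7 and the methylsulfanyl group on C6. C2 and C1 are neighbours as well, each with one hydrogen, and C6-C2 is now a ring bond.

The other product is dinitrogen. N5-N8, a ring bond of the triazine, is its triple bond.

One set of geometries, optimised at B3LYP-D3(BJ)/def2-SVP, serves both levels; reaction energies are differences between the separate, relaxed molecules of the two sides; the energies are electronic, in the gas phase.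

From M06-2X/def2-TZVP to ωB97M-V/def2-TZVP this step's reaction energy goes from -95.1 kcal/mol to -96.9 kcal/mol, a shift of -1.8 kcal/mol.

Among the 156 steps counted for this class, the same change of level shifts the reaction energy by -1.3 kcal/mol in the median, by -2.0 kcal/mol to -0.8 kcal/mol in eight of ten; this step is among those counted and lies inside that span.

For a further step in this class, the class's rule gives its reaction energy at ωB97M-V/def2-TZVP as the one at M06-2X/def2-TZVP less 1.3 kcal/mol, give or take 0.7 kcal/mol, that span's farthest reach from its median; what the margin covers is the shift's spread among the counted steps, not the error of either level.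

Applied to this step, the rule turns -95.1 kcal/mol into -96.4 kcal/mol (less 1.3 kcal/mol); the value computed at ωB97M-V/def2-TZVP is -96.9 kcal/mol; the difference, 0.5 kcal/mol, is inside the margin.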